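Student: How high is the barrier when the carboxyl carbon and the aminooxy oxygen swap places in this molecule, and how near did a forecast made from the structures alone come?

Begin with what the forecaster could see. It had the reactant `C[C@:7](O)([C:8](=O)O)[CH2:3][O:2]N`, the product `C[C@@:7](O)([O:2]N)[CH2:3][C:8](=O)O`, the list of bonds that change, the method and the medium. It saw no geometry of the saddle point and no energy of any kind.

The structures themselves say this. In the reactant, C7 carries a methyl group, a hydroxyl group, the carboxyl carbon C8 and the methylene carbon C3, and C3 carries the oxygen O2 of the aminooxy group. In the product, O2 sits on C7 and C8 sits on C3. Between the two pictures C3-C8 forms and C7-O2 forms, while C7-C8 breaks and C3-O2 breaks. The four reacting atoms C7, C3, C8 and O2 make a ring of four atoms at the transition state.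

The forecaster reasoned that each migrating atom would have to bridge two carbons at once through partial bonds. It thought that neither the carboxyl carbon nor the aminooxy oxygen would bridge well, and it reasoned that no cationic centre was there to help the carboxyl group. The hydroxyl and methyl groups on C7 were expected to support some positive character at C7. The forecaster concluded that the barrier should stay beyond thermal reach. It also expected the two sides to be close in energy, and it reasoned that such a balanced exchange of bonds should give a central transition state. For the two bonds to C8, the forecaster expected partial bonds of like stretch, with C3-C8 expected to be the longer one.

Now to the calculation, geometry first. The saddle point shows 2.10 Å for C3-C8 and 2.32 Å for C7-O2 and 2.33 Å for C7-C8 and 1.92 Å for C3-O2 at the transition state. A note on terms is needed here: bond orders are Wiberg bond orders in the IAO basis and charges are IAO charges, at B3LYP-D3(BJ)/def2-SVP on the data set's geometries. On the two breaking bonds: C7-C8 stands at 83% of its change in bond order at the transition state, and C3-O2 stands at 63% of its change in bond order. On the two forming bonds: C3-C8 stands at 34% of its change in bond order, and C7-O2 stands at 12% of its change in bond order. Over all four: on average the four forming and breaking bonds stand at 48% of their change in bond order. The charges at the ring atoms come out as C7 with a charge of 0.39 e and O2 with a charge of -0.53 e.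

Next the energies, with their convention: unless something else is named, an energy here is an electronic energy at B3LYP-D3/TZVP in the gas phase, and a barrier is counted from the reactant as the data set optimised it on its own. The RGD1 data set reports no path followed from this saddle point at a DFT level; it assigned the saddle point to this reaction with a trained classifier; the energies, at B3LYP-D3/TZVP, are the set's own, and the bond orders and charges are ours, at B3LYP-D3(BJ)/def2-SVP on the set's geometries. For the forward direction the calculation gives a barrier of 76.6 kcal/mol in electronic energy at B3LYP-D3/TZVP in the gas phase (above the reactant as the data set optimised it on its own). Between the two sides it gives a -15.1 kcal/mol reaction energy in electronic energy at B3LYP-D3/TZVP in the gas phase (between the molecules of the two sides, each as the data set optimised it on its own). At this level the calculation makes the reaction more downhill than the forecaster's guess that the two sides would be close in energy. For the way back it gives a reverse barrier of 91.7 kcal/mol in electronic energy at B3LYP-D3/TZVP in the gas phase (above the product as the data set optimised it on its own).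

That leaves the verdicts, item by item. On the barrier: the blind forecast of 55.0 kcal/mol for the barrier in electronic energy at B3LYP-D3/TZVP in the gas phase (above the reactant as the data set optimised it on its own) came out 21.6 kcal/mol too low. On the position of the transition state: the blind forecast that the transition state would be central holds: this is a central transition state. On the forming carbon-carbon bond: the blind forecast of 2.10 Å for C3-C8 at the transition state came out exactly right, which counts as a hit. On the breaking carbon-carbon bond: the forecast of 2.05 Å for C7-C8 came out 0.28 Å too short.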